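The ring in which the bonds change has five reacting atoms at the saddle point of this step: `CC[C:4](C)=[N+:7]=[N-:1].FC(F)C[C:5]#[CH:9]>>CC[C@@:4]1(C)[N:7]=[N:1][C:5](CC(F)F)=[CH:9]1`. C4, N7 and N1 come from `CCC(C)=[N+]=[N-]`, C5 and C9 from `C#CCC(F)F`. As drawn, from left to right, this step is a 1,3-dipolar cycloaddition of a diazo compound to an alkyne.

Which bonds change as drawn? Two bonds form, C4-C9 and N1-C5. C4-N7 drops to a single bond, and C9-C5 is drawn triple on the left and double on the right. C4 carries its methyl and ethyl groups into the product, C5 its difluoroethyl group and C9 its hydrogen.

Where do the structures come from? The saddle point and the minima on both sides were optimised at B3LYP-D3(BJ)/def2-SVP in the gas phase, and every other level here is a single point on those geometries. How high is the barrier at each level? Where does the product lie at each level? How far does each barrier stand from the one at the geometry's own level?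

Unless something else is named, barriers are counted from the separated molecules and given in electronic energy, in the gas phase, at B3LYP-D3(BJ)/def2-SVP. For the geometry's own level, the calculation has a 7.0 kcal/mol barrier in electronic energy above the separated molecules at B3LYP-D3(BJ)/def2-SVP in the gas phase.

And the single points on those structures? The series opens with a 13.4 kcal/mol barrier in electronic energy above the separated molecules at B3LYP/6-31G(d)//B3LYP-D3(BJ)/def2-SVP in the gas phase. Beside it stands a 6.0 kcal/mol barrier in electronic energy above the separated molecules at B3LYP-D3(BJ)/6-31G(d)//B3LYP-D3(BJ)/def2-SVP in the gas phase. Then come an 8.9 kcal/mol barrier in electronic energy above the separated molecules at M06-2X/6-31G(d)//B3LYP-D3(BJ)/def2-SVP in the gas phase and a 9.6 kcal/mol barrier in electronic energy above the separated molecules at M06-2X/6-311+G(d,p)//B3LYP-D3(BJ)/def2-SVP in the gas phase. The series closes with an 8.5 kcal/mol barrier in electronic energy above the separated molecules at PBE0-D3(BJ)/def2-TZVP//B3LYP-D3(BJ)/def2-SVP in the gas phase.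

Where does `CC[C@]1(C)C=C(CC(F)F)N=N1` lie against `CCC(C)=[N+]=[N-]` and `C#CCC(F)F`? The geometry's own level gives a reaction energy of -58.4 kcal/mol in electronic energy between the separate, relaxed molecules of the two sides at B3LYP-D3(BJ)/def2-SVP in the gas phase. The single points open with a reaction energy of -54.2 kcal/mol in electronic energy between the separate, relaxed molecules of the two sides at B3LYP/6-31G(d)//B3LYP-D3(BJ)/def2-SVP in the gas phase. Beside it stands a reaction energy of -61.6 kcal/mol in electronic energy between the separate, relaxed molecules of the two sides at B3LYP-D3(BJ)/6-31G(d)//B3LYP-D3(BJ)/def2-SVP in the gas phase. Then come a reaction energy of -63.8 kcal/mol in electronic energy between the separate, relaxed molecules of the two sides at M06-2X/6-31G(d)//B3LYP-D3(BJ)/def2-SVP in the gas phase and a reaction energy of -59.6 kcal/mol in electronic energy between the separate, relaxed molecules of the two sides at M06-2X/6-311+G(d,p)//B3LYP-D3(BJ)/def2-SVP in the gas phase. The series closes with a reaction energy of -63.4 kcal/mol in electronic energy between the separate, relaxed molecules of the two sides at PBE0-D3(BJ)/def2-TZVP//B3LYP-D3(BJ)/def2-SVP in the gas phase.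

Now the barriers once more, each against the geometry's own level, in the same order of single points. To begin, with B3LYP-D3(BJ)/def2-SVP as the reference, B3LYP/6-31G(d)//B3LYP-D3(BJ)/def2-SVP gives a barrier, counted from the separated molecules, that is 6.4 kcal/mol higher, in electronic energy in the gas phase. For the next single point, with B3LYP-D3(BJ)/def2-SVP as the reference, B3LYP-D3(BJ)/6-31G(d)//B3LYP-D3(BJ)/def2-SVP moves the barrier, counted from the separated molecules, by no more than 1.0 kcal/mol, in electronic energy in the gas phase: the two values count as about the same. The third comes out this way: with B3LYP-D3(BJ)/def2-SVP as the reference, M06-2X/6-31G(d)//B3LYP-D3(BJ)/def2-SVP gives a barrier, counted from the separated molecules, that is 1.9 kcal/mol higher, in electronic energy in the gas phase. For the fourth, with B3LYP-D3(BJ)/def2-SVP as the reference, M06-2X/6-311+G(d,p)//B3LYP-D3(BJ)/def2-SVP gives a barrier, counted from the separated molecules, that is 2.6 kcal/mol higher, in electronic energy in the gas phase. At the end of the series, with B3LYP-D3(BJ)/def2-SVP as the reference, PBE0-D3(BJ)/def2-TZVP//B3LYP-D3(BJ)/def2-SVP gives a barrier, counted from the separated molecules, that is 1.5 kcal/mol higher, in electronic energy in the gas phase.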